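Start with what you can read off the drawing, the groups on and next to the reacting atoms: `CCOC(=O)/[C:4]([CH:2]=[O:6])=[C:7](\C)[CH3:3]>>CCOC(=O)/[C:4](=[CH:2]/[OH:6])[C:7](C)=[CH2:3]`. As drawn, from left to right, this step is a [1,5] sigmatropic shift of hydrogen from a methyl group, cis to the carbonyl group, to the oxygen of an enone or enal, giving a dienol. What is the reactant? It is an enal, and its C7-C4 double bond links two differently loaded carbons. C4 carries an ethyl ester group and a formyl group, the latter made up of C2 and O6. C7 carries two methyl groups, and one of them, C3, holds H3, the hydrogen that moves. Where does H3 go? It passes from C3 to O6: H3-C3 breaks and H3-O6 forms. What happens along the atoms between those two ends? C3-C7 rises to a double bond, C7-C4 drops to a single bond, C4-C2 rises to a double bond, and C2-O6 drops to a single bond. And what do you have in the product? O6 is a hydroxyl group on C2, which also bears one hydrogen. C4 bears the ester group and is joined to C7, and C7 bears a methyl group and C3, a methylene end. Every barrier is taken from the reactant at its lowest located minimum; nothing was optimised in a solvent model: the gas-phase geometries are kept, and the energy in such a model is computed on them as they are; one level serves throughout, B3LYP-D3(BJ)/def2-SVP, and the energies are electronic. This step's barrier stands at 22.0 kcal/mol in the gas phase and at 23.0 kcal/mol in a conductor-like polarizable continuum model of acetonitrile: the change of medium shifts the barrier by +1.0 kcal/mol. Among the steps counted for the class, 169 in all, the median shift of the barrier is +1.1 kcal/mol; eight of ten lie between +0.7 kcal/mol and +1.5 kcal/mol; this step, itself counted, lies within that span. If a further step of this class is in question, the barrier in the gas phase plus 1.1 kcal/mol serves as the estimate of the one in the conductor-like model of acetonitrile; that estimate has a margin of 0.4 kcal/mol (so far does the span reach from its median); the margin speaks of the shift alone and leaves open whether the continuum model is right. Taking this step as the case, 22.0 kcal/mol plus 1.1 kcal/mol is 23.1 kcal/mol; computed in the conductor-like model of acetonitrile, the barrier is 23.0 kcal/mol, and that leaves 0.1 kcal/mol, inside the margin; with nothing added the gap would be 1.0 kcal/mol.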